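Read the drawing for what sits on the atoms that react: `c1cc([C:5]([CH:9]=[C:3]=[O:1])=[O:8])ccn1.C[C:2]#[CH:4]>>C[c:2]1[o:8][c:5](-c2ccncc2)[cH:9][c:3](=[O:1])[cH:4]1`. As drawn, from left to right, this step is a [4+2] cycloaddition of an alpha-oxoketene with an alkyne to a 4H-pyran-4-one. On the left, the ketene `[O:1]=[C:3]=[CH:9][C:5](=[O:8])c1ccncc1` has a ketone carbon, C5, carrying O8 and a pyridine ring joined through the ring carbon opposite its nitrogen. Next to C5 stands C9, which bears one hydrogen and is double-bonded to C3, the ketene carbon, and C3 in turn is double-bonded to O1. The alkyne `[CH:4]#[C:2]C` is propyne: C2 carries the methyl group and C4, the alkyne end, carries one hydrogen. On the right stands one molecule, `C[c:2]1[cH:4][c:3](=[O:1])[cH:9][c:5](-c2ccncc2)[o:8]1`, built on a six-membered ring that holds one oxygen. In that ring O8 sits between C2 and C5, and C3, bearing O1, sits between C4 and C9. Two bonds form: O8-C2 and C3-C4. No bond is drawn as breaking. O8-C5 drops to a single bond, C9-C3 drops to a single bond, and C5-C9 rises to a double bond. The triple bond C2-C4 is drawn as a double bond in the product. Both levels are run on one set of geometries, from B3LYP-D3(BJ)/def2-SVP; the energies are electronic, in the gas phase; by reaction energy is meant the difference between the separate, relaxed molecules of the two sides. This step's reaction energy reads -64.2 kcal/mol at B3LYP-D3(BJ)/def2-SVP and -58.1 kcal/mol at ωB97M-V/def2-TZVP; the shift is +6.1 kcal/mol. For this class (277 counted steps), the shift has a median of +6.0 kcal/mol, eight of ten from +4.5 kcal/mol to +7.2 kcal/mol; this step is among those counted and lies inside that span. Given a further step of the class, add 6.0 kcal/mol to its reaction energy at B3LYP-D3(BJ)/def2-SVP to estimate the one at ωB97M-V/def2-TZVP; the margin is 1.5 kcal/mol, as far as that span reaches from the median; such a margin covers the move from one level to the other and says nothing of the error left at the second. Applied to this step, the rule turns -64.2 kcal/mol into -58.2 kcal/mol (plus 6.0 kcal/mol); the calculation at ωB97M-V/def2-TZVP has -58.1 kcal/mol, 0.1 kcal/mol away, inside the margin.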